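Bonds to track in `O=[C:9]1[O:4][CH2:1][CH:8]=[CH:3][C@H:6]1C(F)(F)F>>O=[C:9]=[O:4].FC(F)(F)/[CH:6]=[CH:3]\[CH:8]=[CH2:1]`: C6-C9 and C1-O4 are the two that break. The step drawn here, read from left to right, is a retro-hetero-Diels-Alder loss of carbon dioxide from a 3,6-dihydro-2-pyranone to a diene.

The reactant `O=[C:9]1[O:4][CH2:1][CH:8]=[CH:3][C@H:6]1C(F)(F)F` is a six-membered ring, drawn in the order C9, O4, C1, C8, C3, C6 and back to C9. C9 is a carbonyl carbon, with an unlabelled oxygen double-bonded to it. C1 is a methylene carbon. C8 and C3 are the two alkene carbons of the ring, each with one hydrogen. C6 carries one hydrogen and the trifluoromethyl group, and it is a drawn stereocentre.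

Carbon dioxide, `O=[C:9]=[O:4]`, holds C9 and O4, and O4-C9 rises to a double bond. The other product, `[CH2:1]=[CH:8]/[CH:3]=[CH:6]\C(F)(F)F`, is the open chain C1, C8, C3, C6. C3-C8 drops to a single bond. C6-C3 rises to a double bond, and C8-C1 rises to a double bond. In the chain, the trifluoromethyl group and C8 are drawn cis across C6-C3.

A barrier is counted from the reactant at its lowest located minimum; no structure was relaxed in a solvent model: each such model acts on the gas-phase geometries as they are; all barriers rest on electronic energies from B3LYP-D3(BJ)/def2-SVP. This step has a barrier of 46.2 kcal/mol in the gas phase and one of 45.1 kcal/mol in a conductor-like polarizable continuum model of acetonitrile; that makes a shift of -1.1 kcal/mol. With 493 steps of this class counted, a median shift of -2.4 kcal/mol is found, and a span of -4.2 kcal/mol to -0.8 kcal/mol for eight of ten; this step is one of the counted; it lies within that span. Should a further step of the class come up, to get the barrier in the conductor-like model of acetonitrile, take 2.4 kcal/mol off the one in the gas phase; the margin that goes with the estimate is 1.8 kcal/mol, the farthest that the span runs from its median; the margin is as wide as the shift scatters in the class and says nothing of a model's accuracy; at 1.8 kcal/mol the margin is over half of the median's 2.4 kcal/mol: the rule says which way the barrier shifts rather than how far. Taking this step as the case, 46.2 kcal/mol less 2.4 kcal/mol is 43.8 kcal/mol, while the conductor-like model of acetonitrile gives 45.1 kcal/mol, and that leaves 1.3 kcal/mol, inside the margin; without the 2.4 kcal/mol of the rule the gap is 1.1 kcal/mol, the smaller of the two: here the 2.4 kcal/mol takes the estimate further off.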